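Start with what the drawing shows: `C[N+:3](=[CH2:9])[N-:4]C(=O)C(F)(F)F.COC(=O)[CH:6]=[CH2:7]>>COC(=O)[C@H:6]1[N:4](C(=O)C(F)(F)F)[N:3](C)[CH2:9][CH2:7]1`. N4 carries the trifluoroacetyl group, and N3 beside it carries a methyl group and a double bond to the methylene carbon C9. On the other molecule, C6 carries the methoxycarbonyl group and C7 is the methylene end.

As drawn, from left to right, this step is a 1,3-dipolar cycloaddition of an azomethine imine to an alkene.

Partner A is `[CH2:9]=[N+:3](C)[N-:4]C(=O)C(F)(F)F`, which bears N3, N4 and C9, and partner B is `[CH2:7]=[CH:6]C(=O)OC`, which bears C6 and C7.

Which bonds have to change? C9-C7 forms and N4-C6 forms. C9-N3 drops to a single bond, and C7-C6 drops to a single bond. The product is a five-membered ring.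

What would one look for from these structures alone? The forecaster mistook C9 for the better nucleophile, which in an azomethine imine is the end nitrogen, here N4, and reasoned that C7 would be the better electrophile. The forecaster concluded that C9-C7 would run ahead of N4-C6. The nitrogen end should lag because the acyl group would pull on its lone pair. The forecaster guessed a distance for each forming bond, with C9-C7 the shorter of the two. The trifluoroacetyl group should make partner A a poorer nucleophile, and that should raise the barrier.

Now to the saddle point itself, which has the exo shape, with the ester carbonyl group s-cis to the C7-C6 double bond. How far apart do the reacting atoms stand there? The optimised structure has C9-C7 at 2.07 Å and N4-C6 at 2.39 Å at the transition state. The forecast of 2.20 Å for C9-C7 was 0.13 Å too long, which counts as a hit. The forecast of 2.50 Å for N4-C6 was 0.11 Å too long, which counts as a hit.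

Does anything stand between the reactants and the ring? The path runs in one stage. The saddle point has a single imaginary frequency of 361i cm-1. What moves in that mode? C9-C7 makes up 90% of the stretching of the two forming bonds in the imaginary mode, and N4-C6 makes up 10% of the stretching of the two forming bonds in the imaginary mode.

The next matter is the bonds themselves. The bond orders are of Wiberg's kind, in the IAO basis and the charges are IAO charges, at B3LYP-D3(BJ)/def2-SVP. How far has each forming bond come on that scale? C9-C7 has covered 43% of the way to its product bond order at the transition state, and N4-C6 has covered 22% of the way to its product bond order. Along the path C9-C7 changes before N4-C6. The blind forecast that C9-C7 would be further along than N4-C6 at the transition state holds: C9-C7 is further along than N4-C6 at the transition state.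

Where does the saddle point lie between the two ends? On average the two forming bonds stand at 32% of their change in bond order at the transition state. This is an early transition state.

With the geometry settled, the energies can come in. Energies are given in enthalpy at ωB97M-V/def2-TZVP//B3LYP-D3(BJ)/def2-SVP in the gas phase and a barrier is counted from the complex of the two partners, unless something else is named.

What does it cost to bend each partner into shape? The electronic distortion energy of partner B at B3LYP-D3(BJ)/def2-SVP in the gas phase, 7.4 kcal/mol, is smaller than that of partner A, 15.2 kcal/mol. Set against that cost, the calculation finds an electronic interaction energy of -22.9 kcal/mol between the two distorted partners at the transition state at B3LYP-D3(BJ)/def2-SVP in the gas phase.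

How high is the climb, then? One set of structures, the saddle point and the minima on both sides as optimised at B3LYP-D3(BJ)/def2-SVP, gives a barrier in enthalpy above the complex of the two partners in the gas phase of 7.8 kcal/mol at B3LYP-D3(BJ)/def2-SVP, 10.3 kcal/mol at B3LYP-D3(BJ)/def2-TZVP, 12.8 kcal/mol at M06-2X/def2-TZVP, 9.6 kcal/mol at ωB97X-D/def2-SVP and 12.3 kcal/mol at ωB97M-V/def2-TZVP. The blind forecast of 14.0 kcal/mol for the barrier in enthalpy above the complex of the two partners at ωB97M-V/def2-TZVP//B3LYP-D3(BJ)/def2-SVP in the gas phase was 1.7 kcal/mol too high, which counts as a hit.

Where does the step end? The ring closes with a reaction energy of -33.7 kcal/mol in enthalpy between the minima at the two ends of the path at ωB97M-V/def2-TZVP//B3LYP-D3(BJ)/def2-SVP in the gas phase.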